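In `O=[C:8]=[N:7][N:5](O)[CH3:3]>>O=[C:8]1[N:7]([CH3:3])[N:5]1O`, the bonds to be made are N5-C8 and C3-N7, and the bond to be broken is C3-N5. Steps of two public data sets, computed anew, with the same pattern of forming, breaking and order-changing bonds between the same elements make up its class.

What is the reactant? It is an isocyanate whose nitrogen, N7, is bonded to a second nitrogen, N5. C8 is the central carbon of the isocyanate group, with one double bond to its oxygen and one to N7. N5 carries three substituents: N7, a hydroxyl group and the methyl group whose carbon is C3. N7 carries only C8 and N5. The molecule has no ring and no formal charge.

What happens at the methyl group? C3 is bonded to N5 in the reactant. C3-N5 breaks, and C3-N7 forms at the neighbouring nitrogen. The methyl group keeps its three hydrogens.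

What happens at the isocyanate carbon? In the reactant, N7 is the one nitrogen bonded to C8. N5-C8 forms, and N7-C8 drops to a single bond. The carbon-oxygen double bond stays as drawn, the hydroxyl group stays on N5, and the nitrogen-nitrogen bond stays as well.

What shape do the reacting atoms take at the saddle point? They form a ring of four atoms.

What is new in the product? It has a three-membered ring of C8, N7 and N5. C8 is now a ring carbonyl carbon, N7 bears the methyl group, and N5 bears the hydroxyl group.

Electronic energies in the gas phase, barriers from the minimum at the reactant end of the path; both levels on geometries from B3LYP-D3(BJ)/def2-SVP.

The barrier of this step: 90.3 kcal/mol at M06-2X/def2-TZVP; 87.8 kcal/mol at ωB97M-V/def2-TZVP; the move, -2.5 kcal/mol.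

For that change the class's median is -0.8 kcal/mol over 101 steps computed alike; eight of ten lie between -1.9 kcal/mol and +0.4 kcal/mol; this step lies under the lower end of that span.

What to allow for on a next step of this class computed alike: 1.2 kcal/mol around the barrier at M06-2X/def2-TZVP with the class's median added, as in eight of ten or more of these steps.

For this step the sum did not come within the allowance: 89.5 kcal/mol, 1.7 kcal/mol from its barrier at ωB97M-V/def2-TZVP; without the median added the miss is 2.5 kcal/mol; this step is one of the 101 steps counted.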